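Bonds to make, reading `O=c1o[cH:9][cH:2][cH:4][cH:3]1.CS[C:6]#[CH:5]>>CS[C:6]1=[CH:5][C@H:3]2C(=O)O[C@@H:9]1[CH:2]=[CH:4]2` from left to right: C3-C5 and C9-C6, two new carbon-carbon single bonds. Nothing breaks outright: no atom leaves, and the two partners end up as one molecule.

Now the partners. The left molecule, `O=c1cccco1`, is a pyrone: a six-membered ring of five carbons and one oxygen, with a carbonyl group on the carbon next to the ring oxygen. The right one, `C#CSC`, is a terminal alkyne with a methylthio group on its inner carbon.

As drawn, from left to right, this step is a Diels-Alder reaction of a 2-pyrone with an alkyne.

Walking round the ring from the carbonyl carbon, away from the ring oxygen, I pass C3, C4, C2 and C9, and then I am back at the ring oxygen. The two ends of that four-carbon stretch, C3 and C9, are the ring atoms that get new bonds.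

What sits on the reacting atoms, as drawn: C3 bears a hydrogen and is bonded to the carbonyl carbon. C9 bears a hydrogen and is bonded to the ring oxygen. C5 is the alkyne end and bears a hydrogen. C6 bears the sulfur of the methylthio group. The pairing matters for reading the product: the ring carbon next to the carbonyl takes the alkyne's hydrogen-bearing end, and the ring carbon next to the ring oxygen takes the sulfur-bearing carbon.

The bonds in between get redrawn as well. C3-C4 drops to a single bond, and C2-C9 drops to a single bond. C4-C2 rises to a double bond. C5-C6, triple in the alkyne, is drawn double in the product.

The product, `CS[C:6]1=[CH:5][C@@H:3]2[CH:4]=[CH:2][C@H:9]1OC2=O`, is bicyclic: a six-membered all-carbon ring with two carbon-carbon double bonds, spanned by the ester bridge that used to be part of the pyrone ring. C3 and C9 are its two bridgeheads, each still with its hydrogen, and the ester carbonyl stays on C3 and the ester oxygen on C9. The methylthio group ends up on the double bond C5-C6, at C6, right beside the bridgehead C9.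

Counted from the complex of the two partners, the energies are electronic, at B3LYP-D3(BJ)/def2-SVP in the gas phase; how far a bond has come is measured by the share made of its change in Wiberg bond order from end to end of the path. The barrier comes to 23.0 kcal/mol, the reaction energy to -32.9 kcal/mol. At the saddle point C3-C5 measures 2.20 Å (bond order 0.34) and C9-C6 measures 2.27 Å (bond order 0.31). On the mean the two forming bonds have come 33% of their way at the saddle point; the 375 steps of its class computed alike show a median of 33%, eight of ten between 31% and 34%: this step lies at that median. Up to a reaction energy of -32.2 kcal/mol, their median, these steps make up the more downhill half, with saddle points at a median of 32%; the other half at 34%: in this class the bonds have come less far at the saddle points of the more downhill steps; this step is of the more downhill half. Its class beside two others computed alike, in the order of their median reaction energies; each gives that median and the median of how far the bonds have come at the saddle points: 3,936 steps of the kind a Diels-Alder reaction: -35.1 kcal/mol, 35%; this step's own class, 375 steps: -32.2 kcal/mol, 33%; 422 steps of the kind a Diels-Alder reaction of an azine with an alkene: -5.7 kcal/mol, 42%. Within 2 points of the median of this step's class: there lie eight of ten or more of its steps, and so much a next step of the class has to allow for; less far the more downhill that next step is. At the more reliable ωB97M-V/def2-TZVP the median reaction energy for the Diels-Alder reaction of an azine with an alkene would be about -12 kcal/mol in place of -5.7 kcal/mol.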